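`[BH3-:1][NH3+:7].c1ccc(/[N:8]=[CH:9]/C2CC2)cc1`

A phenyl group stands on N8 and a cyclopropyl group on C9 in the reaction `[BH3-:1][NH3+:7].c1ccc(/[N:8]=[CH:9]/C2CC2)cc1>>[BH2:1][NH2:7].c1ccc([NH:8][CH2:9]C2CC2)cc1`.

As drawn, from left to right, this step is a transfer of two hydrogens from an amine borane to an imine.

What does each molecule bring to the reacting atoms? In the imine `[CH:9](=[N:8]\c1ccccc1)/C1CC1`, a double bond joins N8 and C9; C9 carries one hydrogen, and N8 carries none. In the amine borane `[BH3-:1][NH3+:7]`, a single bond joins B1 and N7. B1 bears three hydrogens, H1 among them, and the formal negative charge. N7 bears three hydrogens, H7 among them, and the formal positive charge.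

Which bonds change? H1 passes from B1 to C9: B1-H1 breaks and H1-C9 forms. H7 passes from N7 to N8: H7-N7 breaks and H7-N8 forms. C9-N8 drops to a single bond.

What stands at the end of the step? In `c1ccc([NH:8][CH2:9]C2CC2)cc1`, N8 bears the former H7 beside its phenyl group, and C9 bears two hydrogens beside its cyclopropyl group. In `[BH2:1][NH2:7]`, B1 and N7 each bear two hydrogens, and neither carries a formal charge.

Every structure stays as optimised in the gas phase; a solvent model changes the energy alone; barriers are heights above the separated molecules; one level serves throughout, B3LYP-D3(BJ)/def2-SVP, and the energies are electronic. In the gas phase this step's barrier is 3.5 kcal/mol; in a conductor-like polarizable continuum model of toluene it is 8.7 kcal/mol, and the shift is +5.2 kcal/mol. Taking the 117 counted steps of the class together, the barrier shifts by a median of +5.2 kcal/mol, in eight of ten steps by +3.7 kcal/mol to +6.1 kcal/mol; this step is one of the counted; it lies within that span. When a further step of the class is taken up, add 5.2 kcal/mol to the value in the gas phase, and the result estimates that step's barrier in the conductor-like model of toluene, the margin being 1.5 kcal/mol (so far does the span reach from its median); the margin is on the shift alone, not on how true the continuum model is. Put to this step, the rule gives 3.5 kcal/mol plus 5.2 kcal/mol, or 8.7 kcal/mol: to the tenth the barrier computed in the conductor-like model of toluene; with nothing added the gap would be 5.2 kcal/mol. This step's gas-phase barrier is better taken from ωB97M-V/def2-TZVP, which on the same geometries gives 11.2 kcal/mol.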